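In `c12ccccc2c(NNC(=O)CCN2CCN(C)CC2)n[n:3]c1.C[CH2:9][Br:2]>>[n+:3]1(cc2c(c(NNC(=O)CCN3CCN(C)CC3)n1)cccc2)[CH2:9]C.[Br-:2]`, the reacting nitrogen N3 sits in a ring beside a second ring nitrogen and a ring carbon bearing hydrogen. On the bromoethane, C9 bears a methyl group and Br2. The side chain of the substrate, with its carbonyl group and its saturated ring of two nitrogens, stands on the ring carbon bonded to that second nitrogen. In the product N3 carries a formal positive charge and the ethyl group, and Br2 stands alone as bromide. N3-C9 forms and C9-Br2 breaks. The change drawn is an SN2 attack on an alkyl halide by a pyridine-type ring nitrogen. How high is the saddle point between these two sides? Which kind of energy is quoted, and from which zero is it counted? Barriers count from the isolated molecules, as gas-phase electronic energy, if nothing else is said. Both geometries and energies stem from the neural network potential OrbMol v2. The calculation assigns the step a barrier that comes to 22.2 kcal/mol in electronic energy above the separate molecules. The bare electronic energy is one kind among several, and the next question is what free energy does to it. The treatment of low modes after Grimme gives each vibration an entropy between that of a harmonic oscillator and that of a free rotor, closer to the rotor the softer the vibration, and leaves zero-point energy and enthalpy harmonic. Free energy (low modes after Grimme, 1 atm and 298 K) instead of electronic energy raises the barrier counted from the separated molecules by 13.6 kcal/mol. The step then carries a barrier that comes to 35.8 kcal/mol in free energy above the isolated molecules. These two reactants allow a second count. From where is the barrier counted, once the two partners sit together in one minimum? Returning to electronic energy, the step has a barrier that comes to 27.2 kcal/mol in electronic energy above the partners' complex. From the complex of the two partners the electronic barrier is 5.0 kcal/mol higher than from the separate molecules. Beside it stands a barrier that comes to 28.3 kcal/mol in free energy above the complex of the two partners. A single initial conformer lies behind the barrier. The potential was trained to match ωB97M-V with def2-TZVPD.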